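I begin with what the forecaster could see: the structures and the bonds that change. It could see no number from the calculation. So I take the same view.

The reaction as drawn: `COc1c[c:7](OC)[cH:8][c:4](OC(=O)CC(=O)O[C@H]2[C@@H](O)[C@@H](CO)O[C@@H](OC)[C@@H]2O)c1.[CH3:2]>>COC1=C[C:7](OC)[C@H:8]([CH3:2])[C:4](OC(=O)CC(=O)O[C@H]2[C@@H](O)[C@@H](CO)O[C@@H](OC)[C@@H]2O)=C1`

As drawn, the step is an addition of a small carbon radical to a ring carbon of a six-membered aromatic ring.

I read the structures. The bond that forms is C8-C2. C8 carries a hydrogen and stands between C7 and C4. C7 bears a methoxy group. C4 bears the single-bonded oxygen of an ester. The sugar sits at the far end of the malonate chain. In the product, C8 holds both the methyl carbon C2 and its hydrogen.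

Now the forecaster's reasoning, step by step. The forecaster reasoned that the unpaired spin would reach ring carbons that carry oxygen, and that those lone pairs should lower the barrier slightly. The forecaster argued that a mildly nucleophilic methyl radical would get no polar help from an electron-rich ring. The flanking oxygen groups should impede the incoming radical a little. The acyloxy group might partly offset that polarity mismatch. The forecaster judged that these effects would largely cancel, and that the barrier should lie close to that of methyl addition to a simple arene. It expected zero-point changes and the entropy cost of joining two species into one to come on top of the electronic barrier. The sugar and malonate portion should act only as a spectator. The forecaster pictured a fairly early transition state. It expected the forming bond to be long there, with C8 only slightly displaced from the ring plane.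

That is the forecast. I turn to the calculation now: barriers count from the isolated molecules, in gas-phase free energy (1 atm, 298 K, Grimme's treatment of low modes).

The neural network potential OrbMol v2 produced both geometries and energies.

How high is the climb? This step has a barrier that comes to 17.9 kcal/mol. The blind guess of 18.0 kcal/mol for the barrier lies 0.1 kcal/mol over the calculated value. Next comes a reaction energy that comes to -3.5 kcal/mol between the separated, relaxed molecules of the two sides. The path started from one initial conformer.

What of the two ring bonds at C8? The reactant has C7-C8 of length 1.39 Å at the start of the path and C8-C4 measuring 1.38 Å in the path's first minimum. The saddle point has C7-C8 at 1.42 Å at the saddle and C8-C4 measuring 1.41 Å at the transition state. The product has a C7-C8 separation of 1.51 Å at the end of the path and C8-C4 measuring 1.49 Å at the end of the path.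

Now the new bond. The product has a C8-C2 separation of 1.54 Å at the end of the path. The saddle point has C8-C2 of length 2.16 Å at the saddle. The guess of 2.28 Å for C8-C2 is 0.12 Å longer than the calculated value. The potential stands in for ωB97M-V/def2-TZVPD. One shift fitted to DFT on related steps raised the energy of the separated reactants by four tenths of a kcal/mol.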